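The left side of `CO[B:6](OC)[C@@H:1]1[CH:2]=[CH:8][CH:4]=[C:7]1C>>CO[B:6](OC)[C@:7]1(C)[CH:1]=[CH:2][CH:8]=[CH:4]1` shows a five-membered carbon ring. C1 carries the dimethoxyboryl group and a hydrogen, and its neighbour C7 carries a methyl group. The other ring neighbour of C1 is C2; C2 is doubly bonded to C8, and C4 is doubly bonded to C7. On the right side the boron sits on C7 beside the methyl group, and C1 keeps its hydrogen. So B6-C7 forms and B6-C1 breaks. The ring has to reshuffle as well: as drawn, C1-C2 and C4-C8 rise to double bonds, and C7-C4 and C8-C2 drop to single bonds. As drawn, from left to right, this step is a [1,5]-sigmatropic shift of a boryl group around a cyclopentadiene ring.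

Anyone who wants to make or keep this compound has two plain questions. How high is the barrier to moving the boron group from C1 to C7? And how much does that figure change when the level of theory changes?

The saddle point and the minima on both sides were optimised at B3LYP-D3(BJ)/def2-SVP. Every other level here is a single point on those structures. Unless something else is named, an energy here is an electronic energy at B3LYP-D3(BJ)/def2-SVP in the gas phase and a barrier is counted from the reactant at its lowest located minimum.

Begin with B3LYP-D3(BJ)/def2-TZVP. The calculation finds that, set against B3LYP-D3(BJ)/def2-SVP, B3LYP-D3(BJ)/def2-TZVP//B3LYP-D3(BJ)/def2-SVP raises the barrier, counted from the reactant at its lowest located minimum, by 1.4 kcal/mol; both barriers are in electronic energy in the gas phase. Next in line is ωB97X-D/6-311+G(d,p). Computed in the same manner, set against B3LYP-D3(BJ)/def2-SVP, ωB97X-D/6-311+G(d,p)//B3LYP-D3(BJ)/def2-SVP raises the barrier, counted from the reactant at its lowest located minimum, by 1.5 kcal/mol; both barriers are in electronic energy in the gas phase.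

What, then, are the barriers themselves, level by level? In the calculation, on the geometries optimised at B3LYP-D3(BJ)/def2-SVP, the saddle point's and those of the minima on both sides, the barrier in electronic energy above the reactant at its lowest located minimum in the gas phase comes to 21.0 kcal/mol at B3LYP-D3(BJ)/def2-SVP, 22.4 kcal/mol at B3LYP-D3(BJ)/def2-TZVP and 22.5 kcal/mol at ωB97X-D/6-311+G(d,p).

Now the two ends of the step. How does the product stand against the reactant at each of these levels? The optimisation level itself returns a reaction energy that comes to 5.3 kcal/mol between the reactant and the product, each at its lowest located minimum, in electronic energy at B3LYP-D3(BJ)/def2-SVP in the gas phase. Next, the calculation yields a reaction energy that comes to 5.5 kcal/mol between the reactant and the product, each at its lowest located minimum, in electronic energy at B3LYP-D3(BJ)/def2-TZVP//B3LYP-D3(BJ)/def2-SVP in the gas phase. The last of the single points gives a reaction energy that comes to 5.4 kcal/mol between the reactant and the product, each at its lowest located minimum, in electronic energy at ωB97X-D/6-311+G(d,p)//B3LYP-D3(BJ)/def2-SVP in the gas phase.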